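Notes to self. Bonds to make and break in `Cl[C:5](/[CH:7]=[CH:8]\[CH:6]=[CH:3]/[CH:11]=[CH2:1])=[CH2:2]>>Cl/[C:5]1=[CH:7]/[CH:8]=[CH:6]\[CH:3]=[CH:11]/[CH2:1][CH2:2]1`: C1-C2 forms, and none is drawn as breaking outright. C5-C2 drops to a single bond, C7-C5 rises to a double bond, C8-C7 drops to a single bond, C6-C8 rises to a double bond, C3-C6 drops to a single bond, C11-C3 rises to a double bond, and C1-C11 drops to a single bond. The drawn product has a ring of eight carbons, and the chlorine stays on a ring carbon.

The step drawn here, read from left to right, is an 8 pi electrocyclic ring closure of an octatetraene.

The barrier is counted from the lowest conformer of the tetraene; the reactant end of the computed path is a coiled form of the chain that lies above that conformer, so a height counted from that end is smaller and is not the barrier of the reaction.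

What height belongs to this step? And which number is meant by "the barrier", given one saddle point, several kinds of energy and several levels?

Convention for these notes: unless something else is named, barriers are counted from the reactant at its lowest located minimum and given in electronic energy, in the gas phase, at ωB97M-V/def2-TZVP//B3LYP-D3(BJ)/def2-SVP. The calculation gives a barrier of 12.0 kcal/mol at ωB97M-V/def2-TZVP//B3LYP-D3(BJ)/def2-SVP in the gas phase, in electronic energy, above the reactant at its lowest located minimum.

Now walk through the kinds of energy. With zero-point energy included, the step has a barrier of 12.5 kcal/mol at ωB97M-V/def2-TZVP//B3LYP-D3(BJ)/def2-SVP in the gas phase, in electronic energy with zero-point energy, above the reactant at its lowest located minimum. The enthalpy version is a barrier of 11.6 kcal/mol at ωB97M-V/def2-TZVP//B3LYP-D3(BJ)/def2-SVP in the gas phase, in enthalpy, above the reactant at its lowest located minimum.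

The free energy of activation is the difference in Gibbs free energy between the saddle point and the reactant, and it is the quantity that enters a rate constant in transition state theory.

The harmonic treatment gives a barrier of 14.5 kcal/mol at ωB97M-V/def2-TZVP//B3LYP-D3(BJ)/def2-SVP in the gas phase, in free energy (harmonic, 1 atm), above the reactant at its lowest located minimum. The treatment of low modes after Grimme gives a barrier of 13.7 kcal/mol at ωB97M-V/def2-TZVP//B3LYP-D3(BJ)/def2-SVP in the gas phase, in free energy (low modes after Grimme, 1 atm), above the reactant at its lowest located minimum.

Next the standard state changes. The harmonic treatment then gives a barrier of 14.5 kcal/mol at ωB97M-V/def2-TZVP//B3LYP-D3(BJ)/def2-SVP in the gas phase, in free energy (harmonic, 1 M), above the reactant at its lowest located minimum. The Grimme treatment then gives a barrier of 13.7 kcal/mol at ωB97M-V/def2-TZVP//B3LYP-D3(BJ)/def2-SVP in the gas phase, in free energy (low modes after Grimme, 1 M), above the reactant at its lowest located minimum.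

A check on the energies of the optimisation itself comes next. At B3LYP-D3(BJ)/def2-SVP in the gas phase, free energy (harmonic, 1 atm) in place of electronic energy raises the barrier, counted from the reactant at its lowest located minimum, by 2.5 kcal/mol. With the Grimme treatment of low modes, at B3LYP-D3(BJ)/def2-SVP in the gas phase, free energy (low modes after Grimme, 1 atm) in place of electronic energy raises the barrier, counted from the reactant at its lowest located minimum, by 1.7 kcal/mol.

Now keep the structures and swap the method. On the geometries optimised at B3LYP-D3(BJ)/def2-SVP, the saddle point's and those of the minima on both sides, the barrier in electronic energy above the reactant at its lowest located minimum in the gas phase comes to 9.4 kcal/mol at B3LYP-D3(BJ)/def2-SVP, 11.8 kcal/mol at B3LYP/6-31G(d), 10.0 kcal/mol at M06-2X/6-31G(d) and 12.0 kcal/mol at ωB97M-V/def2-TZVP. Taking one comparison against the geometry's own level, going from B3LYP-D3(BJ)/def2-SVP to B3LYP/6-31G(d)//B3LYP-D3(BJ)/def2-SVP, in electronic energy in the gas phase, raises the barrier, counted from the reactant at its lowest located minimum, by 2.4 kcal/mol. For the other comparison, going from B3LYP-D3(BJ)/def2-SVP to M06-2X/6-31G(d)//B3LYP-D3(BJ)/def2-SVP, in electronic energy in the gas phase, moves the barrier, counted from the reactant at its lowest located minimum, by 0.6 kcal/mol: the two values count as about the same.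

Where does the step lead? The ring closure comes with a -24.5 kcal/mol reaction energy at B3LYP-D3(BJ)/def2-SVP in the gas phase, in electronic energy, between the minima at the two ends of the path. The same step carries a -27.1 kcal/mol reaction energy at ωB97M-V/def2-TZVP//B3LYP-D3(BJ)/def2-SVP in the gas phase, in electronic energy, between the minima at the two ends of the path.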